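`CC(C)/[N:1]=[CH:8]/[O:5][C:4](C)=O>>CC(C)[N:1]([C:4](C)=O)[CH:8]=[O:5]`

`COC(OC)/[N:1]=[CH:8]/[O:5][C:4](C)=O>>COC(OC)[N:1]([CH:8]=[O:5])[C:4](C)=O`

One class holds both reactions shown: taken from left to right as drawn, either one is a Mumm rearrangement.

One change separates the two structures: N1 carries an isopropyl group in the isopropyl member and a dimethoxymethyl group in the dimethoxymethyl member. Left-hand side: a single open-chain molecule with a double bond between N1 and C8. C8 bears one hydrogen and a single bond to O5, and O5 carries the acetyl group through its carbonyl carbon, C4. Right-hand side: again a single molecule, with N1 now bonded by single bonds to three carbons: the carbon of the changed group, C4 of the acetyl group, and C8, which has become a formyl carbon. Bond changes to remember: N1-C4 forms and O5-C4 breaks. C8-O5 rises to a double bond, and C8-N1 drops to a single bond. Where the changed group sits: directly on N1 on both sides, which puts it on an atom whose bonds change. Its attached carbon bears a hydrogen in both members, plus two methyl groups in the isopropyl member or two methoxy groups in the dimethoxymethyl member. Those methyl carbons and methoxy oxygens stand one atom further off from N1.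

The level B3LYP-D3(BJ)/def2-SVP and electronic energy are common to the four reaction energies; the same structures, those optimised in the gas phase, are used in both media; one definition serves both members: right-hand side less left-hand side, taken between the reactant and the product, each at its lowest located minimum; two reaction energies within 1.0 kcal/mol of each other are too close to call; otherwise the more negative one is named as the lower.

In the gas phase the isopropyl member shows a reaction energy of -16.6 kcal/mol, the dimethoxymethyl member one of -18.0 kcal/mol; the dimethoxymethyl member's reaction energy is the lower of the two, by 1.4 kcal/mol.

For the reaction energy in a conductor-like polarizable continuum model of acetonitrile the calculation returns -17.5 kcal/mol for the isopropyl member and -17.7 kcal/mol for the dimethoxymethyl member: too close to call, the difference being 0.2 kcal/mol.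

The difference, the dimethoxymethyl member's reaction energy less the isopropyl member's, is what a formal exchange would cost or give: the dimethoxymethyl member's reaction forwards together with the isopropyl member's backwards.

As the medium changes, the isopropyl member's reaction energy shifts by -0.9 kcal/mol, the dimethoxymethyl member's by +0.3 kcal/mol; the difference reads -1.4 kcal/mol in the gas phase and -0.2 kcal/mol in the conductor-like model of acetonitrile and so changes by 1.2 kcal/mol.

Within the class (141 counted pairs from 117 reactions), this change of medium shifts a reaction energy by 0.9 kcal/mol and the difference within a pair by 0.7 kcal/mol, median sizes; in eight pairs out of ten the difference changes by at most 1.1 kcal/mol; a lower member is named in the gas phase in 100 pairs; in the conductor-like model of acetonitrile that member stays lower in 96, gives way in none, and the call is too close in 4; this pair is one of the pairs counted for the class.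

In the case of one more pair from this class, take the difference in the conductor-like model of acetonitrile to be its value in the gas phase: within 1.1 kcal/mol of that value eight times out of ten; of the 100 ranked pairs the ranking survives in 96; a difference changes by 0.7 kcal/mol in the median, a reaction energy on its own shifts by 0.9 kcal/mol: more, though not twice as much; what is measured is the change of medium, not the error of the continuum model.

Carried over unchanged, this pair's difference would be off by 1.2 kcal/mol, outside the 1.1 kcal/mol allowed; the dimethoxymethyl member lies lower in the gas phase, while in the conductor-like model of acetonitrile no lower member can be named.

How often such an estimate holds was counted on some computed cases of the class; for further cases it may hold less often.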